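Let us start with what the forecaster had on the desk, and what was missing. It had the two drawn molecules, the product, the list of bonds that change, and the question. It had no energy, no length and no bond order from any calculation. You are in the same position for the next minute, so look at the drawings with me.

Here is the whole reaction with its labels: `CC(=O)[C:8]#[N+:5][O-:9].O=[N+]([O-])/[CH:1]=[CH:4]/C(F)(F)F>>CC(=O)[C:8]1=[N:5][O:9][C@@H:4](C(F)(F)F)[C@@H:1]1[N+](=O)[O-]`. To keep the names straight, partner A is `CC(=O)[C:8]#[N+:5][O-:9]`, which bears N5, C8 and O9, and partner B is `O=[N+]([O-])/[CH:1]=[CH:4]/C(F)(F)F`, which bears C1 and C4. Partner A has an acetyl group on C8, and its three reacting atoms run C8, N5, O9 in a row, with a formal positive charge on N5 and a formal negative charge on O9. Partner B is an alkene with a nitro group on C1 and a trifluoromethyl group on C4. What has to happen? C8-C1 forms and O9-C4 forms. The drawn triple bond C8-N5 drops to a double bond, and the drawn double bond C1-C4 drops to a single bond. The product contains a ring made of C8, N5, O9, C4 and C1.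

Now the forecast. The forecaster reasoned that the acetyl group would make partner A a poorer nucleophilic partner. It reasoned that the nitro and trifluoromethyl groups would both pull electron density out of the alkene. With both sides depleted, the forecaster expected a weak leading orbital interaction, and it expected a barrier above that of a simple case without such groups. On the geometry, the forecaster mistook the nitro-bearing carbon for the more electrophilic end of the alkene, which is really C4, the carbon β to the nitro group. On that mistaken premise, the carbon-carbon contact should be the tighter one at the saddle point, and the carbon-oxygen contact should be the longer one. Finally, the forecaster argued that trading a triple and a double bond for two new single bonds should release a good deal of energy. It concluded that the transition state should come early, with both new bonds still long against their product values.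

So much for reasoning from drawings. What does the optimised saddle point look like? Its reacting atoms form a ring of five atoms. Take the carbon-carbon contact to begin with: the saddle point has a C8-C1 distance of 2.21 Å at the transition state, set against a C8-C1 distance of 1.52 Å at the product end of the path. The blind forecast of 2.20 Å for C8-C1 at the transition state is 0.01 Å shorter than the calculated value and counts as a hit. And the contact to oxygen? The same structure shows an O9-C4 distance of 2.17 Å, against an O9-C4 distance of 1.44 Å at the product end of the path. For this second length, the blind forecast of 2.45 Å for O9-C4 at the transition state is 0.28 Å longer than the calculated value.

How far have the bonds come by then? You need a convention here: the bond orders are of Wiberg's kind, in the IAO basis and the charges are IAO charges, at B3LYP-D3(BJ)/def2-SVP. By that count, C8-C1 has made 31% of its change in bond order at the transition state, and O9-C4 has made 29% of its change in bond order. On the position of the saddle point, then: the blind forecast that the transition state would be early holds: the transition state is early.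

That leaves the height of the climb. One more convention is needed: the level is ωB97M-V/def2-TZVP//B3LYP-D3(BJ)/def2-SVP in the gas phase and the energies are given in electronic energy with zero-point energy, unless something else is named; a barrier is counted from the separated molecules. Where does the product lie? The calculation finds a reaction energy in electronic energy with zero-point energy between the separate, relaxed molecules of the two sides at ωB97M-V/def2-TZVP//B3LYP-D3(BJ)/def2-SVP in the gas phase that comes to -49.0 kcal/mol. You may also ask what the climb is made of, at the level of the geometry: the 17.8 kcal/mol of electronic energy to distort partner A, the 7.2 kcal/mol of electronic energy to distort partner B and the electronic interaction energy of -20.3 kcal/mol between them add up to the barrier of 4.7 kcal/mol in electronic energy above the separated molecules at B3LYP-D3(BJ)/def2-SVP in the gas phase. And the barrier that the question asked for? The computed answer is a 10.7 kcal/mol barrier in electronic energy with zero-point energy above the separated molecules at ωB97M-V/def2-TZVP//B3LYP-D3(BJ)/def2-SVP in the gas phase. The blind forecast of 14.0 kcal/mol for the barrier in electronic energy with zero-point energy above the separated molecules at ωB97M-V/def2-TZVP//B3LYP-D3(BJ)/def2-SVP in the gas phase lies 3.3 kcal/mol over the calculated value.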